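Look first at what sits on the atoms that react. On one side stands `N#C[C:2]#[N+:6][O-:3]`. C2 carries a cyano group and is triple-bonded to N6; N6 bears a positive charge and holds O3, which bears a negative charge. The two end atoms of this small molecule's nitrile oxide group, C2 and O3, are the ones that react, with N6 between them. On the other side stands `C[C:7]1=[CH:1]CCCC1=O`, a six-membered ring ketone with one carbon-carbon double bond in the ring, running from C7 to C1. C7 carries a methyl group and is joined directly to the carbonyl carbon. C1 carries one hydrogen and is joined to the first of the three methylene groups that lead round the ring to the carbonyl carbon.

When the two molecules meet, C2-C7 forms, a new carbon-carbon bond between the carbon with the cyano group and the carbon with the methyl group. O3-C1 forms in the same step, a new carbon-oxygen bond to the ring carbon that carries the hydrogen. C7-C1 drops to a single bond, and C2-N6 drops to a double bond. Nothing comes apart as drawn: every atom of both molecules ends up in the one product.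

That product is `C[C@:7]12C(=O)CCC[C@H:1]1[O:3][N:6]=[C:2]2C#N`. A new five-membered ring runs through C7, C1, O3, N6 and C2, and it shares C7 and C1 with the six-membered ring. The cyano group stays on C2, which is now double-bonded to N6. The methyl group stays on C7, which now has four carbon neighbours: the methyl carbon, the carbonyl carbon, C1 and C2. The ketone stays intact beside C7, and C1 keeps its hydrogen.

51 reactions that we have computed ourselves make up a card of this reaction's class: each, as drawn, a 1,3-dipolar cycloaddition of a nitrile oxide to an alkene, each with a path that joins its two ends; all of them pair a nitrile oxide with a cyclic enone, and vary in the group on the nitrile oxide's carbon and in the group on the double-bond carbon beside the carbonyl carbon of the cyclohexenone. A barrier counts from the separated molecules; all energies are electronic, at ωB97M-V/def2-TZVP//B3LYP-D3(BJ)/def2-SVP in the gas phase. The card's median barrier is 12.2 kcal/mol, and eight of ten of its barriers lie between 8.6 kcal/mol and 14.5 kcal/mol. Tried on its own members, each left out in turn, the median of the others misses the calculated barrier by 2.0 kcal/mol on the mean; 57% of these estimates lie within two kcal/mol. This reaction's own estimate, made without it, is 12.1 kcal/mol. Computed for this reaction itself, the barrier is 12.7 kcal/mol. This barrier lies inside the span in which eight of ten of the card's barriers lie. At 0.6 kcal/mol too low, the estimate's miss is smaller than the card's mean error of 2.0 kcal/mol. At the saddle point, for C2-C7 the card's middle eight tenths run from 2.12 Å to 2.28 Å, the card's estimate is 2.21 Å, the calculated length 2.26 Å; for O3-C1 the card's middle eight tenths run from 2.20 Å to 2.56 Å, the card's estimate is 2.33 Å, the calculated length 2.30 Å. As judged by how far its bonds have changed, the saddle point is early.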